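What can be read off the drawing before any energy is asked for? The reactant `Cl[CH2:3]/[CH:7]=[CH:2]\[CH:8]=[CH2:4]` is a five-carbon chain. C3 bears a chlorine atom, the hydrogen H3 and a further hydrogen. C4, at the far terminus, is a plain methylene carbon. Between them run C7, C2 and C8, with the drawn double bonds at C7-C2 and C8-C4.

Which bonds must change? H3-C3 breaks and H3-C4 forms. C3-C7 rises to a double bond and C2-C8 rises to a double bond. C7-C2 drops to a single bond and C8-C4 drops to a single bond. This list is the same for both paths, and what separates them is the name of the product. The ZZ-alkenes path runs as `Cl[CH2:3]/[CH:7]=[CH:2]\[CH:8]=[CH2:4]>>Cl/[CH:3]=[CH:7]\[CH:2]=[CH:8]/[CH3:4]` and ends at `[CH3:4]/[CH:8]=[CH:2]\[CH:7]=[CH:3]/Cl`. The EZ-alkenes path ends at `[CH3:4]/[CH:8]=[CH:2]\[CH:7]=[CH:3]\Cl`. Both products carry the new methyl group in the same arrangement about C2-C8, and they differ in the side of C3-C7 on which the chlorine atom stands.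

What would one say of this fork from the structures alone? The forecaster pictured the hydrogen bridging the two chain ends in a cyclic arrangement. It reasoned that the two remaining substituents on the chlorinated carbon would take one outward place and one inward place. The forecaster thought that the inward place would push its occupant toward the hydrogens of the methylene end. It reasoned that chlorine should suffer there as the larger atom with a diffuse electron cloud. The forecaster expected that the path with chlorine outward, the EZ-alkenes path, would have the lower barrier. The penalty for the other path should be moderate in the forecaster's view.

To test this, a convention for the energies has to be known: the level is ωB97M-V/def2-TZVP//B3LYP-D3(BJ)/def2-SVP in the gas phase and the energies are given in electronic energy, unless something else is named; a barrier is counted from the reactant at its lowest located minimum. On the ordering of the two paths, the blind forecast that the EZ-alkenes path would have the lower barrier holds: the barrier in electronic energy above the reactant at its lowest located minimum at ωB97M-V/def2-TZVP//B3LYP-D3(BJ)/def2-SVP in the gas phase on the ZZ-alkenes path, 41.1 kcal/mol, is higher than that on the EZ-alkenes path, 36.9 kcal/mol. The blind forecast of 2.5 kcal/mol for the gap by which the EZ-alkenes path would lie below the other, both barriers taken in electronic energy above the reactant at its lowest located minimum at ωB97M-V/def2-TZVP//B3LYP-D3(BJ)/def2-SVP in the gas phase, came out 1.7 kcal/mol too small, which counts as a hit.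

How far apart do the two saddle points stand from the common reactant? In the calculation, the barrier in electronic energy above the reactant at its lowest located minimum at ωB97M-V/def2-TZVP//B3LYP-D3(BJ)/def2-SVP in the gas phase of the ZZ-alkenes path lies 4.2 kcal/mol above that of the EZ-alkenes path. As the verdict between them, the EZ-alkenes path is favoured over the ZZ-alkenes path, of the paths computed.

Do the products separate the paths as well? The optimised molecules of the two sides answer that the reaction energy in electronic energy between the separate, relaxed molecules of the two sides at ωB97M-V/def2-TZVP//B3LYP-D3(BJ)/def2-SVP in the gas phase on the EZ-alkenes path, -2.3 kcal/mol, and that on the ZZ-alkenes path, -2.6 kcal/mol, are about the same.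

What, then, sets the transition states apart? For that one must know what is being counted: charges are IAO charges and bond orders are Wiberg bond orders in the IAO basis, at B3LYP-D3(BJ)/def2-SVP. Along the reaction coordinate, the transition state is central in both paths. For the hydrogen in flight, H3-C3 and H3-C4 are about equally far along at the ZZ-alkenes transition state, and H3-C3 and H3-C4 are about equally far along at the EZ-alkenes transition state. Set side by side, the two paths are about the same in the share of its change in bond order that H3-C4 has made, the share of its change in bond order that H3-C3 has made, the charge on H3, the charge on C3 and the charge on C4, all at the transition state.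

One question remains: what does the geometry's own level say of the two barriers? There, the barrier in electronic energy above the reactant at its lowest located minimum at B3LYP-D3(BJ)/def2-SVP in the gas phase on the ZZ-alkenes path, 36.6 kcal/mol, is higher than that on the EZ-alkenes path, 33.1 kcal/mol.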